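`C/[N+:4]([CH2-:9])=[CH:3]\C#N.CC(=O)[C:1]#[CH:2]`

Two bonds have to be made here: C3-C1 forms and C9-C2 forms. Nothing is cut outright.

The partners are `C/[N+:4]([CH2-:9])=[CH:3]\C#N` and `CC(=O)[C:1]#[CH:2]`. In the first, N4 carries the positive formal charge and a methyl group, and it sits between two carbons: C9, a methylene end drawn with the negative charge, and C3, which bears the cyano group. In the second, C1 and C2 are the two carbons of a triple bond; C1 holds the acetyl group and C2 has only a hydrogen. The product is `CC(=O)[C:1]1=[CH:2][CH2:9][N:4](C)[C@@H:3]1C#N`. Its ring has five members, built from C1, C2, C9, N4 and C3. In the drawn product C1-C2 drops to a double bond, and N4 is a plain amine nitrogen with three single bonds.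

So the substituted carbon of one partner joins the substituted carbon of the other, and the two unsubstituted ends join each other. Three things are open. How high is the climb? Where on the path does the top lie? And do the two new bonds close side by side, or one after the other?

Two conventions are needed to follow the path. On energies, barriers are counted from the complex of the two partners; unless something else is named they are given in electronic energy, in the gas phase, at B3LYP-D3(BJ)/def2-SVP. On bonding, by bond order is meant the Wiberg bond order in the IAO basis.

Start at the reactant end and look at the two gaps that have to close, the one between the substituted carbons and the one between the unsubstituted ends. In the calculation, at 2% of the stretch of the path in which the bonds change the electronic energy at B3LYP-D3(BJ)/def2-SVP in the gas phase is 0.9 kcal/mol above the complex of the two partners, with C3-C1 at 2.79 Å (bond order 0.06), C9-C2 at 2.61 Å (0.12).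

Next comes the top of the path. For its position, the transition state lies at 16% of the stretch of the path in which the bonds change. The computed path has a barrier in electronic energy above the complex of the two partners at B3LYP-D3(BJ)/def2-SVP in the gas phase that comes to 1.7 kcal/mol. A single-point energy on the same geometries gives a barrier in electronic energy above the complex of the two partners at ωB97M-V/def2-TZVP//B3LYP-D3(BJ)/def2-SVP in the gas phase that comes to 3.3 kcal/mol.

Beyond the top, the thing to watch is again the pair of gaps, this time close to the product end, where the ring is taking shape. The question there is how each of the two contacts stands against an ordinary single bond between carbons, and where the energy has gone. The optimised path shows that at 76% of the stretch of the path in which the bonds change the electronic energy at B3LYP-D3(BJ)/def2-SVP in the gas phase is 33.4 kcal/mol below the complex of the two partners, with C3-C1 at 1.97 Å (bond order 0.66), C9-C2 at 1.55 Å (0.95).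

That leaves the matter of sequence, which a chemist drawing curved arrows for this ring closure has to decide one way or another. Each bond has its own midpoint on the path: C9-C2 reaches half of its change at 34% of the stretch of the path in which the bonds change, and C3-C1 reaches half of its change at 63% of that stretch. As for the sequence, along the path C3-C1 lags behind C9-C2.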